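`Br[c:5]1[cH:3][cH:8]o[cH:1]1.O=C[CH:4]=[CH2:7]>>O=C[C@H:4]1[C@H:1]2O[C@H:8]([CH:3]=[C:5]2Br)[CH2:7]1`

`Br[c:5]1[cH:3][cH:8]o[cH:1]1.CNC(=O)[CH:4]=[CH2:7]>>CNC(=O)[C@@H:4]1[C@@H:1]2O[C@@H:8]([CH:3]=[C:5]2Br)[CH2:7]1`

The two reactions drawn here belong to one class: read from left to right, each is a Diels-Alder reaction.

The diene is the same in both reactions: a furan ring in which the oxygen joins C1 and C8, C3 is bonded to C8, and C5, which carries the bromine, links C3 to C1. The dienophiles share one frame as well, an alkene with a methylene end, C7, and a substituted end, C4. In each reaction C8-C7 forms and C1-C4 forms. C7-C4 drops to a single bond, C8-C3 drops to a single bond, C5-C1 drops to a single bond, and C3-C5 rises to a double bond. Every atom of the two reactants stays in the product.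

The two reactions differ in one group, which sits directly on C4, an atom that takes on a new bond. In the formyl member C4 carries a formyl group, and the dienophile is acrolein. In the methylcarbamoyl member C4 carries a methylcarbamoyl group, an amide carbonyl with a methyl group on its nitrogen. Each product is a bicycle: a six-membered carbon ring of C1, C5, C3, C8, C7 and C4, bridged between C1 and C8 by the oxygen, with the bromine on C5 and the formyl or methylcarbamoyl group on C4.

Either member's barrier starts from the separated molecules; the numbers compared are electronic energies at B3LYP-D3(BJ)/def2-SVP; each structure is the one optimised in the gas phase, and the solvent model is laid on it by a single point; two barriers that lie 1.0 kcal/mol or less apart count as too close to call. Each member's transition state is the exo one; the endo paths are not compared here. In the gas phase the calculation gives 14.4 kcal/mol for the formyl member and 15.2 kcal/mol for the methylcarbamoyl member, a gap of 0.8 kcal/mol: too close to call. In a conductor-like polarizable continuum model of acetonitrile the barrier is 13.6 kcal/mol for the formyl member and 15.7 kcal/mol for the methylcarbamoyl member, a gap of 2.1 kcal/mol with the formyl member as the lower. From the gas phase to the conductor-like model of acetonitrile the formyl member's barrier moves by -0.8 kcal/mol and the methylcarbamoyl member's by +0.5 kcal/mol; the gap, the methylcarbamoyl member's barrier less the formyl member's, goes from +0.8 kcal/mol to +2.1 kcal/mol: a move of 1.3 kcal/mol. Among 3,459 counted pairs that 3,704 reactions of the class form, the sizes of the moves have these medians: 0.8 kcal/mol for a barrier, 0.4 kcal/mol for a gap; for eight of ten gaps the move is 1.0 kcal/mol or less; where the gap is called in the gas phase, in 2,014 pairs, the order holds in the conductor-like model of acetonitrile in 1,714, turns in 3 and is too close to call in 297; this pair is one of those counted. When a further pair of the class is taken up, take the gap in the gas phase as the estimate of the gap in the conductor-like model of acetonitrile, usually to within 1.0 kcal/mol; the barriers themselves move at least twice as far: 0.8 kcal/mol in the median against 0.4 kcal/mol; the 1.0 kcal/mol comes from the spread of the gaps' moves and holds nothing of the error of the continuum model. Here the gap moves by 1.3 kcal/mol and so lies beyond the 1.0 kcal/mol that eight of ten keep; and an order that cannot be called in the gas phase is called in the conductor-like model of acetonitrile: the lower barrier is the formyl member's.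

How often such an estimate holds was counted on some computed cases of the class; for further cases it may hold less often.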